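`C/[N:9]=[N+:7](\C)[N-:8]C(=O)C(F)(F)F.CO/[CH:5]=[CH:6]/C`

Question: what does exchanging the acetyl group on N8 for a trifluoroacetyl group do to the barrier for the addition of the three-nitrogen chain to the alkene `C/[CH:6]=[CH:5]/OC`, and what does each transition state look like?

The two chains are `C/[N:9]=[N+:7](\C)[N-:8]C(=O)C(F)(F)F` and `C/[N:9]=[N+:7](\C)[N-:8]C(C)=O`. In both, N7 is the central nitrogen, with a methyl group and the formal positive charge. N9 carries a methyl group, and N8 carries the formal negative charge and the acyl group. In the alkene, C5 bears the methoxy group and C6 bears a methyl group. Two bonds form, N9-C5 and N8-C6, while N9-N7 and C5-C6 each drop to a single bond. The varied group therefore sits directly on a reacting atom. The fluorines themselves stand on the carbon next to the carbonyl carbon, and that carbonyl carbon is bonded to N8.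

The forecaster reasoned that the trifluoromethyl group would drain electron density through the carbonyl from N8 and along the chain from N7 and N9. It expected this to make the whole chain a stronger acceptor with a lower empty orbital. The forecaster assumed that the alkene would be the donor, so that a more electron-poor chain should pair better with it. The forecaster concluded that the trifluoroacetyl member should have the lower barrier. A gap of moderate size was expected, with the substituent acting through a carbonyl and not directly.

What follows is electronic energy at ωB97M-V/def2-TZVP on geometries from B3LYP-D3(BJ)/def2-SVP in the gas phase wherever nothing else is named, with each barrier counted from the separated molecules. On the order of the two members, the blind forecast that the trifluoroacetyl member would have the lower barrier holds: the barrier in electronic energy above the separated molecules at ωB97M-V/def2-TZVP//B3LYP-D3(BJ)/def2-SVP in the gas phase for the trifluoroacetyl member, 15.5 kcal/mol, is lower than that for the acetyl member, 16.6 kcal/mol. The blind forecast of 2.5 kcal/mol for the gap by which the trifluoroacetyl member would lie below the other, both barriers taken in electronic energy above the separated molecules at ωB97M-V/def2-TZVP//B3LYP-D3(BJ)/def2-SVP in the gas phase, came out 1.4 kcal/mol too large, which counts as a hit. In the calculation, the barrier in electronic energy above the separated molecules at ωB97M-V/def2-TZVP//B3LYP-D3(BJ)/def2-SVP in the gas phase of the acetyl member lies 1.1 kcal/mol above that of the trifluoroacetyl member.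

Now each member's exo transition state. Endo and exo go by the alkene's methyl group here, and not by its ether group. Bond orders are Wiberg bond orders in the IAO basis, at B3LYP-D3(BJ)/def2-SVP. The acyl group stands on N8. The bond to ask about next is N8-C6, and then N9-C5 at the other end of the chain. At the transition state of the acetyl member, N8-C6 and N9-C5 are about equally far along. For the other member, at the transition state of the trifluoroacetyl member, N9-C5 and N8-C6 are about equally far along. Set side by side, the two members are about the same in the mean share of their change in bond order that the two forming bonds have made, the share of its change in bond order that N9-C5 has made, the share of its change in bond order that N8-C6 has made and the synchronicity, all at the transition state. As for the place on the path, the transition state is central in both members.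

The step ends in the ring products `CO[C@@H]1[C@@H](C)N(C(=O)C(F)(F)F)N(C)N1C` and `CO[C@@H]1[C@@H](C)N(C(C)=O)N(C)N1C`. For the energy of that step, the reaction energy in electronic energy between the separate, relaxed molecules of the two sides at ωB97M-V/def2-TZVP//B3LYP-D3(BJ)/def2-SVP in the gas phase for the trifluoroacetyl member, -46.9 kcal/mol, and that for the acetyl member, -47.0 kcal/mol, are about the same.

At the level of the geometries, the barrier in electronic energy above the separated molecules at B3LYP-D3(BJ)/def2-SVP in the gas phase for the acetyl member, 9.1 kcal/mol, is higher than that for the trifluoroacetyl member, 6.4 kcal/mol.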